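How does the ring come apart in `O=[C:3]1[O:2][CH2:1][C@H:9]1OC(F)(F)F>>O=[C:3]=[O:2].FC(F)(F)O[CH:9]=[CH2:1]`, and how high is the barrier for it?

Start with the bonds. C9-C3 breaks and C1-O2 breaks, and these are the two bonds lost from the ring. C9-C1 rises to a double bond, and O2-C3 rises to a double bond. No bond forms between atoms that were unbonded in the reactant.

Now read the reactant, `O=[C:3]1[O:2][CH2:1][C@H:9]1OC(F)(F)F`, atom by atom. Its ring has four atoms: the carbonyl carbon C3, the ring oxygen O2, the methylene carbon C1 and the methine carbon C9. C3 is joined to O2 and to C9, and C1 is joined to O2 and to C9, so the ring is a cyclic ester. C3 carries the carbonyl oxygen, which has no label and stays double-bonded to C3. C9 carries one hydrogen and the trifluoromethoxy group, and it is a stereocentre as drawn.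

Cut the ring at C9-C3 and at C1-O2 and two fragments remain, each with two ring atoms. One holds C3, O2 and the carbonyl oxygen: this is carbon dioxide, `O=[C:3]=[O:2]`, in which C3 has a double bond to each oxygen. The other holds C9 and C1: this is the alkene `[CH2:1]=[CH:9]OC(F)(F)F`, with the trifluoromethoxy group on C9 and C1 as its methylene end. No hydrogen changes place, and the group on C9 stays whole. C9 is no stereocentre in the alkene. One molecule has become two.

What does this cleavage cost?

Energies are electronic, at B3LYP-D3(BJ)/def2-SVP; the barrier is counted from the minimum at the reactant end of the path; each number in a solvent rests on single points at the gas-phase geometries and is set against the gas phase; 0.5 kcal/mol or less counts as about the same. The calculation gives the ring cleavage a barrier of 42.6 kcal/mol in the gas phase. In acetonitrile the conductor-like model lowers the barrier by 1.4 kcal/mol and SMD lowers it by 1.4 kcal/mol. In toluene the conductor-like model lowers the barrier by 0.7 kcal/mol and SMD lowers it by 0.6 kcal/mol. Of the two solvents in the conductor-like model, acetonitrile gives the lower barrier, by 0.7 kcal/mol. By charge is meant the IAO charge. The labelled atoms are C1, O2, C3 and C9, the ring atoms as drawn; C9-C3 and C1-O2 break, and C9-C1 and O2-C3 rise to double bonds. The labelled atoms bear 0.29 e more charge, whatever its sign, at the transition state than at the reactant end of the path. Of every 100 steps computed alike whose labelled atoms bear over 0.10 e more charge, signs aside, at the transition state, acetonitrile in the conductor-like model lowers the barrier in 73, leaves it about the same in 20 and raises it in 7: this step is one of the 73 with the lower barrier; in SMD acetonitrile lowers this step's barrier.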